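A: Start with the drawn molecule, `COC(=O)c1ccc([C:6]2=[C:3](C#N)[C@H:5]3O[C@@H:7]2[CH:2]=[CH:9]3)cc1`. C6 carries the aryl ring, which bears the ester group, and C3 carries the cyano group. C3 and C6 are joined by a double bond, and that pair makes up one two-carbon bridge. C2 and C9 make up the other two-carbon bridge, also joined by a double bond, and each of them carries one hydrogen and nothing else.

B: So C5 and C7 are the common ends. Each has a bond to the oxygen, a bond into each bridge, and one hydrogen.

A: Yes, and the fork lies at those two atoms. One bridge leaves whole, and either bridge can do it.

B: Which bonds go in each case?

A: In one path C5-C3 and C7-C6 break. C6 and C3 leave as the alkyne `COC(=O)c1ccc([C:6]#[C:3]C#N)cc1`, and what remains is plain furan, `[cH:2]1[cH:9][cH:5]o[cH:7]1`. In the other path C5-C9 and C7-C2 break. C9 and C2 leave as acetylene, `C#C`, and what remains is the furan `COC(=O)c1ccc(-[c:6]2[cH:7]o[cH:5][c:3]2C#N)cc1`, with the aryl ring and the cyano group still on C6 and C3.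

B: What might one anticipate from the structures alone?

A: The forecaster reasoned that the cyano group and the aryl ring, placed directly on C3 and C6, should stabilize the developing alkyne. It reasoned that the departing alkyne would be a rather stable molecule. The forecaster judged that acetylene, with no stabilizing substituents, would be a high-energy product. It thought that the groups on the new furan would be remote from the breaking bonds. The forecaster expected that the bridge with the aryl and cyano groups would leave over the lower barrier, and it guessed a definite gap between the two paths. Barriers are counted from the reactant at its lowest located minimum; unless something else is named they are given in electronic energy, in the gas phase, at ωB97M-V/def2-TZVP//B3LYP-D3(BJ)/def2-SVP. The blind forecast that the loss of more substituted bridge path would have the lower barrier holds: the barrier in electronic energy above the reactant at its lowest located minimum at ωB97M-V/def2-TZVP//B3LYP-D3(BJ)/def2-SVP in the gas phase on the loss of more substituted bridge path, 39.7 kcal/mol, is lower than that on the loss of less substituted bridge path, 43.5 kcal/mol. On the size of the gap, the blind forecast of 9.0 kcal/mol for the gap by which the loss of more substituted bridge path would lie below the other, both barriers taken in electronic energy above the reactant at its lowest located minimum at ωB97M-V/def2-TZVP//B3LYP-D3(BJ)/def2-SVP in the gas phase, came out 5.2 kcal/mol too large.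

B: Set the two barriers side by side for me.

A: The barrier in electronic energy above the reactant at its lowest located minimum at ωB97M-V/def2-TZVP//B3LYP-D3(BJ)/def2-SVP in the gas phase of the loss of less substituted bridge path lies 3.8 kcal/mol above that of the loss of more substituted bridge path. The loss of more substituted bridge path is favoured over the loss of less substituted bridge path, of the paths computed.

B: What do the two saddle points look like?

A: Start with the bridge carrying the aryl and cyano groups. C5-C3 at the transition state of the loss of more substituted bridge path, 2.26 Å, is longer than C7-C6, 2.06 Å. Now the bare bridge. C5-C9 at the transition state of the loss of less substituted bridge path, 2.14 Å, is shorter than C7-C2, 2.18 Å, and at the transition state of the loss of less substituted bridge path, C7-C2 and C5-C9 are about equally far along.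

B: How far has each path come by then?

A: By bond order is meant the Wiberg bond order in the IAO basis, by charge the IAO charge, at B3LYP-D3(BJ)/def2-SVP. The transition state is late in both paths.

B: And the charges at the bridge ends, C5 and C7?

A: The two paths are about the same in the charge on C5 and the charge on C7, all at the transition state.

B: Then look at the carbons of the departing bridges.

A: The alkyne's carbons show a charge of -0.01 e on C6 at the transition state of the loss of more substituted bridge path and a charge of -0.12 e on C3. The acetylene carbons show a charge of -0.21 e on C2 at the transition state of the loss of less substituted bridge path and a charge of -0.21 e on C9.

B: What about the two product sides, once the fragments are apart?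

A: The reaction energy in electronic energy between the separate, relaxed molecules of the two sides at ωB97M-V/def2-TZVP//B3LYP-D3(BJ)/def2-SVP in the gas phase on the loss of less substituted bridge path, 19.2 kcal/mol, is higher than that on the loss of more substituted bridge path, 18.0 kcal/mol.

B: And the barriers at the level used for the geometries?

A: There, the barrier in electronic energy above the reactant at its lowest located minimum at B3LYP-D3(BJ)/def2-SVP in the gas phase on the loss of more substituted bridge path, 32.8 kcal/mol, is lower than that on the loss of less substituted bridge path, 39.9 kcal/mol.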